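`COc1ccc([C:9]2=[CH:6][C@@:1]3(F)[C:4](=O)[O:8][C@@H:7]2[CH:10]=[CH:5]3)cc1>>O=[C:4]=[O:8].COc1ccc(-[c:9]2[cH:7][cH:10][cH:5][c:1](F)[cH:6]2)cc1`

`C[Si](C)(C)[C:9]1=[CH:6][C@@:1]2(F)[C:4](=O)[O:8][C@@H:7]1[CH:10]=[CH:5]2>>O=[C:4]=[O:8].C[Si](C)(C)[c:9]1[cH:7][cH:10][cH:5][c:1](F)[cH:6]1`

The pair shown is made of two reactions of a single class: each time, from left to right as drawn, a retro-Diels-Alder loss of carbon dioxide from the bicyclic adduct of a 2-pyrone and an alkyne.

The single change between the two structures is the group on C9: a 4-methoxyphenyl group in the 4-methoxyphenyl member, a trimethylsilyl group in the trimethylsilyl member. On the left-hand side of each reaction stands one bicyclic molecule. Its bridgeheads are C1, which bears the fluorine, and C7, which bears a hydrogen. Three bridges join them: C6 and C9 with a double bond between them, C5 and C10 with a double bond between them, and the lactone bridge of C4, its carbonyl oxygen and O8. On the right-hand side of each reaction stand two molecules: carbon dioxide, built from C4, O8 and the carbonyl oxygen, and a benzene ring of C1, C5, C10, C7, C9 and C6. For both members the bonds C1-C4 and C7-O8 are gone on the right-hand side, and O8-C4 rises to a double bond. In the new ring C1-C5, C1-C6, C10-C7 and C7-C9 gain double-bond character, while C5-C10 and C6-C9, drawn double on the left-hand side, are ring bonds of the benzene ring. The changed group sits on C9 on each side. C9 is itself an atom whose ring bonds change; it stands next to C7, an end of C7-O8, and two ring bonds from C1, an end of C1-C4.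

The reaction energies compared are electronic ones, for the gas phase; a reaction energy is, for both members, the difference between the separate, relaxed molecules of the two sides, left-hand side subtracted from right-hand side; at neither level is a structure relaxed again: reactants and products stand as optimised at B3LYP-D3(BJ)/def2-SVP; two reaction energies within 1.0 kcal/mol of each other are too close to call; otherwise the more negative one is named as the lower. At B3LYP/def2-SVP the 4-methoxyphenyl member shows a reaction energy of -55.9 kcal/mol, the trimethylsilyl member one of -54.7 kcal/mol; the 4-methoxyphenyl member's reaction energy is the lower of the two, by 1.2 kcal/mol. At B3LYP-D3(BJ)/def2-SVP the reaction energy of the 4-methoxyphenyl member is -50.5 kcal/mol and that of the trimethylsilyl member -49.1 kcal/mol; the difference comes to 1.4 kcal/mol, and the lower value belongs to the 4-methoxyphenyl member. Subtracting the 4-methoxyphenyl member's reaction energy from the trimethylsilyl member's gives the energy of a formal exchange: the trimethylsilyl member's reaction forwards, the 4-methoxyphenyl member's backwards. The step from B3LYP/def2-SVP to B3LYP-D3(BJ)/def2-SVP changes the reaction energy of the 4-methoxyphenyl member by +5.4 kcal/mol and that of the trimethylsilyl member by +5.6 kcal/mol; the difference between the two changes by 0.2 kcal/mol, from +1.2 kcal/mol to +1.4 kcal/mol. In this class, where 329 pairs of 247 reactions are counted, this change of level shifts a reaction energy by 5.8 kcal/mol and the difference within a pair by 0.2 kcal/mol, median sizes; in eight pairs out of ten the difference changes by at most 0.4 kcal/mol; ranking is possible at B3LYP/def2-SVP for 251 pairs: at B3LYP-D3(BJ)/def2-SVP the ranking comes out the same in 239, opposite in none, too close to call in 12; this pair is one of the pairs counted for the class. For one more pair from the class, the difference at B3LYP/def2-SVP is kept as the estimate at B3LYP-D3(BJ)/def2-SVP, with 0.4 kcal/mol either way covering eight cases out of ten; the lower member stays the lower in 239 of 251 pairs that can be ranked; for a single reaction energy the median shift is 5.8 kcal/mol: at least twice a difference's 0.2 kcal/mol; what is measured is the change of level, not the error of either level. This pair's own difference changes by 0.2 kcal/mol between the two settings, within the rule's 0.4 kcal/mol; at B3LYP/def2-SVP as at B3LYP-D3(BJ)/def2-SVP, the lower reaction energy belongs to the 4-methoxyphenyl member.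

How often such an estimate holds was counted on some computed cases of the class; for further cases it may hold less often.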